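Let us start with what the drawing shows. In `C#C[N@@H+:1]([O-:3])[CH:2]=C` the nitrogen N1 carries four things: a hydrogen, an ethynyl group, the oxygen O3 and the vinyl carbon C2. N1 bears the formal positive charge and O3 the formal negative one. C2 is the inner carbon of the vinyl group, doubly bonded to a terminal methylene carbon. O3 has a single neighbour, N1, so it sits one atom away from C2.

Now the product, `C#C[NH:1][O:3][CH:2]=C`. The formal charges are gone, N1 keeps its hydrogen and its ethynyl group, and O3 stands between N1 and C2. Two bonds change. N1-C2 breaks. C2-O3 forms. The bond between nitrogen and oxygen is drawn single on both sides, and we leave it alone. The vinyl group moves from nitrogen to the neighbouring oxygen, and at the saddle point the reacting atoms N1, C2 and O3 form a ring of three atoms.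

How high is the climb to that ring? Before any energy goes on the board we fix the convention: the level is B3LYP-D3(BJ)/def2-SVP in the gas phase and the energies are given in electronic energy, unless something else is named; a barrier is counted from the minimum at the reactant end of the path. For the vinyl shift the calculation gives a 24.6 kcal/mol barrier in electronic energy above the minimum at the reactant end of the path at B3LYP-D3(BJ)/def2-SVP in the gas phase. For the way from one minimum to the other it gives a reaction energy of -36.9 kcal/mol in electronic energy between the minima at the two ends of the path at B3LYP-D3(BJ)/def2-SVP in the gas phase.

That is one number at one level. How much does it move when we keep these structures and change only the level?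

We begin with the same functional stripped of its correction term, where the calculation gives a 23.9 kcal/mol barrier in electronic energy above the minimum at the reactant end of the path at B3LYP/def2-SVP//B3LYP-D3(BJ)/def2-SVP in the gas phase. Against our starting value, going from B3LYP-D3(BJ)/def2-SVP to B3LYP/def2-SVP//B3LYP-D3(BJ)/def2-SVP, in electronic energy in the gas phase, moves the barrier, counted from the minimum at the reactant end of the path, by 0.7 kcal/mol, which counts as about the same. The reaction energy there comes out as a reaction energy of -37.8 kcal/mol in electronic energy between the minima at the two ends of the path at B3LYP/def2-SVP//B3LYP-D3(BJ)/def2-SVP in the gas phase.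

Next we change functional and basis set in one go, and the calculation gives a 27.7 kcal/mol barrier in electronic energy above the minimum at the reactant end of the path at M06-2X/def2-TZVP//B3LYP-D3(BJ)/def2-SVP in the gas phase. Here going from B3LYP-D3(BJ)/def2-SVP to M06-2X/def2-TZVP//B3LYP-D3(BJ)/def2-SVP, in electronic energy in the gas phase, raises the barrier, counted from the minimum at the reactant end of the path, by 3.1 kcal/mol. Between the two minima it gives a reaction energy of -31.5 kcal/mol in electronic energy between the minima at the two ends of the path at M06-2X/def2-TZVP//B3LYP-D3(BJ)/def2-SVP in the gas phase.

One functional is left, in that same basis set, and for it the calculation gives a 27.8 kcal/mol barrier in electronic energy above the minimum at the reactant end of the path at ωB97M-V/def2-TZVP//B3LYP-D3(BJ)/def2-SVP in the gas phase. Its reaction energy comes out as a reaction energy of -31.1 kcal/mol in electronic energy between the minima at the two ends of the path at ωB97M-V/def2-TZVP//B3LYP-D3(BJ)/def2-SVP in the gas phase. As for the shift, going from B3LYP-D3(BJ)/def2-SVP to ωB97M-V/def2-TZVP//B3LYP-D3(BJ)/def2-SVP, in electronic energy in the gas phase, raises the barrier, counted from the minimum at the reactant end of the path, by 3.2 kcal/mol.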